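In the drawn reaction `Br[C:4]#[N+:8][O-:6].c1coc([CH:9]=[S:2])n1>>Br[C:4]1=[N:8][O:6][C@@H:9](c2ncco2)[S:2]1`, a bromine atom is the one substituent on C4, while C9 carries a hydrogen atom and an oxazole ring, joined through the ring carbon that lies between the ring oxygen and the ring nitrogen. The step drawn here, read from left to right, is a 1,3-dipolar cycloaddition of a nitrile oxide to a thiocarbonyl group. On the left, `[O-:6][N+:8]#[C:4]Br` is a bromo-substituted nitrile oxide: a chain of C4, N8 and O6 in which C4 and N8 share a triple bond, N8 bears a formal positive charge and O6 a formal negative charge. Its partner `[S:2]=[CH:9]c1ncco1` is a thioaldehyde, with a double bond between C9 and S2. On the right stands one neutral molecule, `Br[C:4]1=[N:8][O:6][C@@H:9](c2ncco2)[S:2]1`, with a five-membered ring of C4, N8, O6, C9 and S2. Two bonds are new on this side: C4-S2 joins the nitrile oxide carbon to sulfur, and O6-C9 joins its oxygen to the thiocarbonyl carbon. S2-C9 drops to a single bond, and C4-N8 is drawn as a double bond. No pair of atoms bonded on the left is parted on the right. In the product C9 is a stereocentre, drawn as one configuration, with hydrogen, the oxazole ring, O6 and S2 as its four substituents. The energies are electronic, in the gas phase; reaction energies are differences between the separate, relaxed molecules of the two sides; one set of geometries, optimised at B3LYP-D3(BJ)/def2-SVP, serves both levels. For this step the calculation gives a reaction energy of -40.5 kcal/mol at B3LYP-D3(BJ)/def2-SVP and of -50.7 kcal/mol at ωB97M-V/def2-TZVP; that is a shift of -10.2 kcal/mol. In this class, with 71 steps counted, the median shift is -7.5 kcal/mol, with eight of ten between -9.4 kcal/mol and -6.5 kcal/mol; among those counted, this step lies under that span. With a further step of this class in hand, the class's rule gives that step's reaction energy at ωB97M-V/def2-TZVP as the one at B3LYP-D3(BJ)/def2-SVP less 7.5 kcal/mol, with a margin of 1.9 kcal/mol (how far that span reaches from its median); what the margin covers is the shift's spread among the counted steps, not the error of either level. For this step the rule yields -40.5 kcal/mol less 7.5 kcal/mol, that is -48.0 kcal/mol; the value computed at ωB97M-V/def2-TZVP is -50.7 kcal/mol, a gap of 2.7 kcal/mol, outside the margin.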